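`CC(C)(C1CC1)[C:9]#[CH:6].C1CO[BH:8]O1>>CC(C)(C1CC1)/[CH:9]=[CH:6]/[B:8]1OCCO1`

`CC(C)(C(F)(F)F)[C:9]#[CH:6].C1CO[BH:8]O1>>CC(C)(C(F)(F)F)/[CH:9]=[CH:6]/[B:8]1OCCO1`

Read from left to right, both reactions drawn here are of one class: each is a hydroboration of an alkyne by a free monomeric borane, boron and hydrogen adding to one side over four centres.

Same in both: the borane and the alkyne end that meets it. The borane is a five-membered ring of B8, two oxygens and two carbons, and B8 also carries H8. In both members the alkyne is terminal: C6 bears one hydrogen and is triple-bonded to C9, and C9 is bonded to a quaternary carbon that also holds two methyl groups. Bond changes, identical for the two members: C6-B8 forms, C9-H8 forms, B8-H8 breaks, and C6-C9, triple in the alkyne, is drawn double in the product. The one thing varied is the fourth substituent on that quaternary carbon. The cyclopropyl member has a three-membered carbon ring there, joined through one ring carbon; the trifluoromethyl member has a carbon holding three fluorines. Neither group sits on a reacting atom. The quaternary carbon is next to C9, and the varied group hangs off it, with one carbon between the group and C9 and two atoms between the group and C6. Each product is an alkene with the intact boron ring on C6 and the former H8 on C9, the boron ring and the quaternary carbon drawn trans across C6-C9.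

For either member a barrier is the height above the separated molecules; every barrier below is computed at B3LYP-D3(BJ)/def2-SVP in the gas phase; each structure is optimised at B3LYP-D3(BJ)/def2-SVP, and the harmonic frequencies are computed on it at the same level; no lower barrier is named where the two lie within 1.0 kcal/mol; a free energy here means 298.15 K and an ideal gas at 1 atm for every molecule; from two separated molecules a barrier in free energy also counts the free motion that is lost when the two move as one at the saddle point, which the electronic energy leaves out. In electronic energy the calculation gives 29.5 kcal/mol for the cyclopropyl member and 31.4 kcal/mol for the trifluoromethyl member; the cyclopropyl member's is the lower by 1.9 kcal/mol. The cyclopropyl member comes to a barrier of 42.1 kcal/mol in free energy, the trifluoromethyl member to one of 43.5 kcal/mol; the cyclopropyl member's is the lower by 1.4 kcal/mol. The change from electronic energy to free energy moves the cyclopropyl member's barrier by +12.6 kcal/mol and the trifluoromethyl member's by +12.1 kcal/mol; with its sign, as the trifluoromethyl member's barrier less the cyclopropyl member's, the gap reads +1.9 kcal/mol and then +1.4 kcal/mol: a move of 0.5 kcal/mol. Taking the counted pairs of the class together, 37 pairs of 43 reactions, by size, the median move is 12.0 kcal/mol for a barrier and 0.6 kcal/mol for a gap, and eight gaps of ten move by 1.3 kcal/mol or less; counted over the 30 pairs whose gap is called in electronic energy: the same order in free energy in 30, the other order in none, too close to call in none; this pair is one of those counted. When a further pair of the class is taken up, the gap in electronic energy carries over to free energy as it is, within 1.3 kcal/mol in eight cases of ten; the barriers themselves move at least twice as far: 12.0 kcal/mol in the median against 0.6 kcal/mol; how true the harmonic treatment is lies outside these numbers. Worked on this pair: a move of 0.5 kcal/mol, within the allowance of 1.3 kcal/mol; the cyclopropyl member has the lower barrier in electronic energy and in free energy alike: the order holds.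

How often such an estimate holds was counted on some computed cases of the class; for further cases it may hold less often.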